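A: The forecaster saw the drawn structures and the list of changing bonds. Every computed number was hidden from it. Here is the step: `C1C(n2nc(c3c2ncnc3N)-[c:10]2ccc(F)[c:7]([cH:8]2)[O:1][CH2:9][CH:4]=[CH2:3])Cc2c1cccc2>>C1C(Cc2c1cccc2)n1nc([C:10]2[C@@H:8]([CH2:3][CH:4]=[CH2:9])[C:7](C(=CC=2)F)=[O:1])c2c1ncnc2N`

B: What class of step is that?

A: In kind, the step is a Claisen shift of an allyl aryl ether.

B: Read me the atoms.

A: In the reactant, O1 joins ring carbon C7 to the allyl group through C9, and C3 is the terminal alkene carbon. C8 is the ring carbon between C7 and C10, and C10 bears the fused heteroaryl ring system. The other neighbour of C7 carries the fluorine. In the product, C9-O1 is broken and C3-C8 is a new bond. O1-C7 becomes double, C4-C9 rises to a double bond, and C3-C4 becomes a single bond.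

B: What did the forecaster make of the cost?

A: The forecaster reasoned that dearomatizing the fluorinated ring would be the main expense. It expected the new carbonyl group and the new carbon-carbon bond to pay some of that back. The forecaster judged that the fluorine might weaken the carbon-oxygen bond a little. It reasoned that the heteroaryl group might conjugate with the developing diene and ease the barrier slightly. Neither substituent should move the barrier far from that of the parent allyl aryl ether.

B: And the two partial bonds?

A: The forecaster expected substantial stretching of C9-O1 and moderate formation of C3-C8. It argued that both partial bonds would be long. The forecaster reasoned that the larger carbon radius and the ring's reluctance to dearomatize would make C3-C8 the longer of the two.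

B: Now the calculation. What are the terms?

A: Barriers start from the path's first minimum, as gas-phase electronic energy, if nothing else is said. The origin of energies and structures is a neural network potential, OrbMol v2.

B: How high is it?

A: This step has a 33.1 kcal/mol barrier, and the blind forecast of 36.0 kcal/mol for the barrier lies 2.9 kcal/mol over the calculated value. The barrier is that of a single starting conformer.

B: What about the two minima?

A: They are separated by a 7.5 kcal/mol reaction energy, between the minima at either end.

B: Turn to the saddle point. How do the bonds look there?

A: GFN2-xTB supplied the bond orders, of Wiberg's kind. The two drawn changes show a C9-O1 bond order of 0.31 in the transition structure and a C3-C8 bond order of 0.36. Around the allyl fragment the structure has a C4-C9 bond order of 1.50 and a C3-C4 bond order of 1.45. In the ring the calculation gives an O1-C7 bond order of 1.45, a C7-C8 bond order of 1.20 and a C8-C10 bond order of 1.22.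

B: Give me lengths for the breaking bond.

A: The reactant has C9-O1 of length 1.44 Å at the start of the path. The saddle point has C9-O1 measuring 2.09 Å at the saddle, and the guess of 2.25 Å for C9-O1 is 0.16 Å longer than the calculated value.

B: And the forming bond?

A: The product has C3-C8 at 1.57 Å in the path's last minimum. The saddle point has C3-C8 of length 2.16 Å in the transition state, and the guess of 2.35 Å for C3-C8 is 0.19 Å longer than the calculated value. The potential mimics ωB97M-V in def2-TZVPD. One shift fitted to DFT on similar steps lowered the energy of the saddle point by three tenths of a kcal/mol.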